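`C[C:1]([CH3:2])=[C:3](C)[CH-:7][N+:4]#[C:8]C#N>>C[C:1](=[CH2:2])/[C:3](C)=[CH:7]\[N:4]=[CH:8]\C#N`

`C[C:1]([CH3:2])=[C:3](C)[CH-:7][N+:4]#[C:8]c1c(F)c(F)c(F)c(F)c1F>>C[C:1](=[CH2:2])/[C:3](C)=[CH:7]\[N:4]=[CH:8]\c1c(F)c(F)c(F)c(F)c1F`

As drawn, from left to right, either reaction is a [1,6] shift of hydrogen from a methyl group, cis to the dipole on the far carbon of the vinyl group, to the nitrile carbon of a C-vinyl nitrile ylide, giving a 2-azatriene.

The single change between the two structures is the group on C8: the cyano member carries a cyano group there, and the pentafluorophenyl member carries a pentafluorophenyl ring, joined to C8 through one of its carbons. Everything else in the drawings is the same, so one account serves both. Each starting molecule is an open chain with formal charges on two neighbouring atoms: C7, a carbon with one hydrogen, carries the minus charge, and N4 carries the plus charge and is triple-bonded to C8. Read along the chain, the atoms run C2, C1, C3, C7, N4, C8. C2 is a methyl carbon on C1. C1 also carries a second methyl group and is double-bonded to C3, and C3 carries a methyl group of its own and is bonded to C7.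

The hydrogen H2 travels from one end of that chain to the other: the H2-C2 bond breaks and the H2-C8 bond forms. C2-C1 rises to a double bond, C1-C3 drops to a single bond, and C3-C7 rises to a double bond. The changed group sits directly on C8, an atom that gains a bond in this step. Each product has no formal charges: it has a methylene end at C2, and N4 is double-bonded to C8, which now bears the former H2 and the cyano or pentafluorophenyl group.

Both members' barriers are counted from the reactant at its lowest located minimum; no lower barrier is named where the two lie within 1.0 kcal/mol; no structure is optimised anew for either level: the geometries are those of B3LYP-D3(BJ)/def2-SVP; electronic energy and the gas phase apply to every barrier here.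

At B3LYP-D3(BJ)/def2-SVP, the cyano member has a barrier of 13.9 kcal/mol and the pentafluorophenyl member one of 10.8 kcal/mol: the two lie 3.1 kcal/mol apart, and the pentafluorophenyl member has the lower barrier.

The cyano member comes to a barrier of 15.0 kcal/mol at B3LYP-D3(BJ)/def2-TZVP, the pentafluorophenyl member to one of 12.1 kcal/mol; the gap is 2.9 kcal/mol, and the lower barrier is the pentafluorophenyl member's.

Between B3LYP-D3(BJ)/def2-SVP and B3LYP-D3(BJ)/def2-TZVP the two barriers move by +1.1 kcal/mol (the cyano member) and +1.3 kcal/mol (the pentafluorophenyl member): the gap (the pentafluorophenyl member's barrier less the cyano member's) goes from -3.1 kcal/mol to -2.9 kcal/mol and so moves by 0.2 kcal/mol.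

Among 123 counted pairs that 113 reactions of the class form, a single barrier moves by a median of 1.3 kcal/mol, the gap of a pair by a median of 0.3 kcal/mol, signs left aside; eight of ten gaps stay within 0.6 kcal/mol; of the 40 pairs whose gap is called at B3LYP-D3(BJ)/def2-SVP, the order at B3LYP-D3(BJ)/def2-TZVP is the same in 31, the reverse in none and too close to call in 9; the class's count takes in this pair too.

Should a further pair of this class come up, take the gap at B3LYP-D3(BJ)/def2-SVP as the estimate of the gap at B3LYP-D3(BJ)/def2-TZVP, usually to within 0.6 kcal/mol; a single barrier is another matter: its median move, 1.3 kcal/mol, is at least twice the gap's, 0.3 kcal/mol; what is counted is what the change of level does to a pair's gap, not the error of either level.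

Worked on this pair: a move of 0.2 kcal/mol, within the allowance of 0.6 kcal/mol; and the order stands: the lower barrier is the pentafluorophenyl member's at B3LYP-D3(BJ)/def2-SVP and at B3LYP-D3(BJ)/def2-TZVP.

How often such an estimate holds was counted on some computed cases of the class; for further cases it may hold less often.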